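Two bonds have to be made in `Br[C:2]([CH:8]=[CH2:4])=[CH2:5].FC(F)C[CH:6]=[O:1]>>FC(F)C[C@@H:6]1[CH2:4][CH:8]=[C:2](Br)[CH2:5][O:1]1`: C4-C6 and C5-O1. C4 is the methylene end next to C8, and C5 is the methylene end on C2, the carbon that also bears the bromine. C4-C6 forms at the aldehyde carbon, and C5-O1 forms at the aldehyde oxygen. C6-O1 drops to a single bond. C4-C8 drops to a single bond. C2-C5 drops to a single bond, and C8-C2 rises to a double bond. The bromine stays on C2, and the chain with its two fluorines stays on C6. The drawn product is a six-membered ring that holds one oxygen. The step drawn here, read from left to right, is a hetero-Diels-Alder reaction of a diene with a heterodienophile.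

The saddle point and the minima on both sides were optimised at B3LYP-D3(BJ)/def2-SVP in gas phase. At the saddle point the reacting atoms form a ring of six atoms, and the shape is exo. Every other level discussed here is a single point on those geometries. Two questions are open. How high is this step at the level of the optimisation? How far does that number differ from level to level?

Unless the sentence names something else, read every energy as electronic energy at B3LYP-D3(BJ)/def2-SVP in the gas phase and every barrier as measured from the separated molecules. For the level of the optimisation, the calculation gives a barrier of 22.1 kcal/mol above the separated molecules, in electronic energy at B3LYP-D3(BJ)/def2-SVP in the gas phase. The whole step comes with a -30.9 kcal/mol reaction energy between the separate, relaxed molecules of the two sides, in electronic energy at B3LYP-D3(BJ)/def2-SVP in the gas phase.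

The first level on those geometries keeps the functional of the optimisation and takes the second basis set, and it yields a barrier of 26.3 kcal/mol above the separated molecules, in electronic energy at B3LYP-D3(BJ)/def2-TZVP//B3LYP-D3(BJ)/def2-SVP in the gas phase. Beside it stands a -24.1 kcal/mol reaction energy between the separate, relaxed molecules of the two sides, in electronic energy at B3LYP-D3(BJ)/def2-TZVP//B3LYP-D3(BJ)/def2-SVP in the gas phase. Set against B3LYP-D3(BJ)/def2-SVP, B3LYP-D3(BJ)/def2-TZVP//B3LYP-D3(BJ)/def2-SVP raises the barrier, counted from the separated molecules, by 4.2 kcal/mol; both barriers are in electronic energy in the gas phase.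

A second functional on that same basis set yields a barrier of 23.8 kcal/mol above the separated molecules, in electronic energy at PBE0-D3(BJ)/def2-TZVP//B3LYP-D3(BJ)/def2-SVP in the gas phase, with a -34.3 kcal/mol reaction energy between the separate, relaxed molecules of the two sides, in electronic energy at PBE0-D3(BJ)/def2-TZVP//B3LYP-D3(BJ)/def2-SVP in the gas phase. Set against B3LYP-D3(BJ)/def2-SVP, PBE0-D3(BJ)/def2-TZVP//B3LYP-D3(BJ)/def2-SVP raises the barrier, counted from the separated molecules, by 1.7 kcal/mol; both barriers are in electronic energy in the gas phase.

A third functional on that basis set brings a barrier of 28.5 kcal/mol above the separated molecules, in electronic energy at M06-2X/def2-TZVP//B3LYP-D3(BJ)/def2-SVP in the gas phase, with a -31.7 kcal/mol reaction energy between the separate, relaxed molecules of the two sides, in electronic energy at M06-2X/def2-TZVP//B3LYP-D3(BJ)/def2-SVP in the gas phase. Set against B3LYP-D3(BJ)/def2-SVP, M06-2X/def2-TZVP//B3LYP-D3(BJ)/def2-SVP raises the barrier, counted from the separated molecules, by 6.4 kcal/mol; both barriers are in electronic energy in the gas phase.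

The last functional appears with both basis sets. On the basis set of the optimisation, the same geometries yield a barrier of 26.0 kcal/mol above the separated molecules, in electronic energy at ωB97X-D/def2-SVP//B3LYP-D3(BJ)/def2-SVP in the gas phase, with a -36.5 kcal/mol reaction energy between the separate, relaxed molecules of the two sides, in electronic energy at ωB97X-D/def2-SVP//B3LYP-D3(BJ)/def2-SVP in the gas phase. Set against B3LYP-D3(BJ)/def2-SVP, ωB97X-D/def2-SVP//B3LYP-D3(BJ)/def2-SVP raises the barrier, counted from the separated molecules, by 3.9 kcal/mol; both barriers are in electronic energy in the gas phase. On the second basis set, the entry is a barrier of 29.6 kcal/mol above the separated molecules, in electronic energy at ωB97X-D/def2-TZVP//B3LYP-D3(BJ)/def2-SVP in the gas phase, with a -30.4 kcal/mol reaction energy between the separate, relaxed molecules of the two sides, in electronic energy at ωB97X-D/def2-TZVP//B3LYP-D3(BJ)/def2-SVP in the gas phase. Set against B3LYP-D3(BJ)/def2-SVP, ωB97X-D/def2-TZVP//B3LYP-D3(BJ)/def2-SVP raises the barrier, counted from the separated molecules, by 7.5 kcal/mol; both barriers are in electronic energy in the gas phase.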